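Two bonds have to be made in `FC(F)(F)/[CH:9]=[CH:7]/[CH:1]=[CH2:6].CCC(=O)[C:4](C)=[CH2:5]>>CCC(=O)[C@@:4]1(C)[CH2:6][CH:1]=[CH:7][C@@H:9](C(F)(F)F)[CH2:5]1`: C6-C4 and C9-C5. No bond is drawn as breaking. C6-C1, C7-C9 and C4-C5 each drop to a single bond, and C1-C7 rises to a double bond. As drawn, from left to right, this step is a Diels-Alder reaction.

The four-carbon chain running from C6 through C1 and C7 to C9 carries the trifluoromethyl group on C9. On the partner, C4 bears a methyl group and a propanoyl group, and C5 is a methylene end. In the drawn product, C4, C6, C1, C7, C9 and C5 make up a ring of six atoms.

The saddle point and the minima on both sides were optimised at B3LYP-D3(BJ)/def2-SVP, in gas phase. At the saddle point the reacting atoms form a ring of six atoms, and the saddle's shape is endo, with the propanoyl carbonyl group s-cis to the reacting C4-C5 double bond. Two questions are open. How high is the barrier at the level of the optimisation? And what do other levels give for this one saddle point?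

Unless something else is named, barriers are counted from the separated molecules and given in electronic energy, in the gas phase, at B3LYP-D3(BJ)/def2-SVP. The step carries a barrier of 11.1 kcal/mol at B3LYP-D3(BJ)/def2-SVP in the gas phase, in electronic energy, above the separated molecules. Each further level is a single point on the optimised structures, and they come here one functional after another, one basis set after another. With the functional of the optimisation kept and its basis set exchanged, the calculation gives a barrier of 16.6 kcal/mol at B3LYP-D3(BJ)/def2-TZVP//B3LYP-D3(BJ)/def2-SVP in the gas phase, in electronic energy, above the separated molecules. A different functional on the original basis set yields a barrier of 9.4 kcal/mol at PBE0-D3(BJ)/def2-SVP//B3LYP-D3(BJ)/def2-SVP in the gas phase, in electronic energy, above the separated molecules. A third functional, again on that basis set, comes to a barrier of 14.9 kcal/mol at ωB97X-D/def2-SVP//B3LYP-D3(BJ)/def2-SVP in the gas phase, in electronic energy, above the separated molecules. That third functional on another basis set arrives at a barrier of 18.0 kcal/mol at ωB97X-D/6-311+G(d,p)//B3LYP-D3(BJ)/def2-SVP in the gas phase, in electronic energy, above the separated molecules. The remaining functional, on the basis set of the opening single point, stands at a barrier of 18.7 kcal/mol at ωB97M-V/def2-TZVP//B3LYP-D3(BJ)/def2-SVP in the gas phase, in electronic energy, above the separated molecules.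

And the energy of the whole step, from the two reactants to the product? The level of the optimisation yields a -43.5 kcal/mol reaction energy at B3LYP-D3(BJ)/def2-SVP in the gas phase, in electronic energy, between the separate, relaxed molecules of the two sides. The single points, in the order used for the barriers, begin with a -34.8 kcal/mol reaction energy at B3LYP-D3(BJ)/def2-TZVP//B3LYP-D3(BJ)/def2-SVP in the gas phase, in electronic energy, between the separate, relaxed molecules of the two sides. Next comes a -53.9 kcal/mol reaction energy at PBE0-D3(BJ)/def2-SVP//B3LYP-D3(BJ)/def2-SVP in the gas phase, in electronic energy, between the separate, relaxed molecules of the two sides. Then there is a -52.4 kcal/mol reaction energy at ωB97X-D/def2-SVP//B3LYP-D3(BJ)/def2-SVP in the gas phase, in electronic energy, between the separate, relaxed molecules of the two sides. The series goes on to a -46.8 kcal/mol reaction energy at ωB97X-D/6-311+G(d,p)//B3LYP-D3(BJ)/def2-SVP in the gas phase, in electronic energy, between the separate, relaxed molecules of the two sides. It closes with a -45.6 kcal/mol reaction energy at ωB97M-V/def2-TZVP//B3LYP-D3(BJ)/def2-SVP in the gas phase, in electronic energy, between the separate, relaxed molecules of the two sides.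

How far does each barrier lie from the one at the level of the optimisation? Opening the series again, with B3LYP-D3(BJ)/def2-SVP as the reference, B3LYP-D3(BJ)/def2-TZVP//B3LYP-D3(BJ)/def2-SVP gives a barrier, counted from the separated molecules, that is 5.5 kcal/mol higher, in electronic energy in the gas phase. For the next level in the order, with B3LYP-D3(BJ)/def2-SVP as the reference, PBE0-D3(BJ)/def2-SVP//B3LYP-D3(BJ)/def2-SVP gives a barrier, counted from the separated molecules, that is 1.7 kcal/mol lower, in electronic energy in the gas phase. Turning to the third functional, with B3LYP-D3(BJ)/def2-SVP as the reference, ωB97X-D/def2-SVP//B3LYP-D3(BJ)/def2-SVP gives a barrier, counted from the separated molecules, that is 3.8 kcal/mol higher, in electronic energy in the gas phase. On its other basis set, with B3LYP-D3(BJ)/def2-SVP as the reference, ωB97X-D/6-311+G(d,p)//B3LYP-D3(BJ)/def2-SVP gives a barrier, counted from the separated molecules, that is 6.9 kcal/mol higher, in electronic energy in the gas phase. For the remaining level, with B3LYP-D3(BJ)/def2-SVP as the reference, ωB97M-V/def2-TZVP//B3LYP-D3(BJ)/def2-SVP gives a barrier, counted from the separated molecules, that is 7.6 kcal/mol higher, in electronic energy in the gas phase.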